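Look at the two molecules before you think about any energy. In `CC(C)(C)[CH:7]=[N+:3]=[N-:9]` the carbon C7 carries a tert-butyl group and one hydrogen, and it is joined to N3, which is joined to the end nitrogen N9. In `C[C:6]#[C:2]Br` the triple bond runs between C6, which bears a methyl group, and C2, which bears the bromine. What has to happen? C7-C6 forms and N9-C2 forms, and the ring of `CC(C)(C)[C@@H:7]1[N:3]=[N:9][C:2](Br)=[C:6]1C` closes.

How high would you put the climb from the drawings alone? The forecaster reasoned that the tert-butyl group on C7 would make the approach to the alkyne costlier. It thought that bromine pulls only weakly and that the methyl group pushes back, so that the triple bond would be weakly activated. It also expected an extra cost from an alkyne substituted at both ends. For the reaction energy the forecaster argued that two pi bonds would be traded for two sigma bonds, which should release a good deal of energy. It expected the neighbouring tert-butyl and methyl groups in the ring to take a little of that release back.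

Now you need a convention: the level is ωB97M-V/def2-TZVP//B3LYP-D3(BJ)/def2-SVP in the gas phase and the energies are given in electronic energy, unless something else is named; a barrier is counted from the separated molecules. For this saddle point the calculation gives a barrier in electronic energy above the separated molecules at ωB97M-V/def2-TZVP//B3LYP-D3(BJ)/def2-SVP in the gas phase that comes to 16.7 kcal/mol. On the barrier, the blind forecast of 15.0 kcal/mol for the barrier in electronic energy above the separated molecules at ωB97M-V/def2-TZVP//B3LYP-D3(BJ)/def2-SVP in the gas phase came out 1.7 kcal/mol too low, which counts as a hit. The product side closes with a reaction energy of -62.5 kcal/mol in electronic energy between the separate, relaxed molecules of the two sides at ωB97M-V/def2-TZVP//B3LYP-D3(BJ)/def2-SVP in the gas phase. The blind forecast of -42.0 kcal/mol for the reaction energy in electronic energy between the separate, relaxed molecules of the two sides at ωB97M-V/def2-TZVP//B3LYP-D3(BJ)/def2-SVP in the gas phase came out 20.5 kcal/mol too high.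

From where else can you count? The two partners form a complex, and from that zero you get a barrier in electronic energy above the complex of the two partners at ωB97M-V/def2-TZVP//B3LYP-D3(BJ)/def2-SVP in the gas phase that comes to 20.4 kcal/mol. At the geometry's own level, counted from the complex of the two partners the barrier in electronic energy at B3LYP-D3(BJ)/def2-SVP in the gas phase is 4.8 kcal/mol higher than counted from the separated molecules. One caution: in a basis of this size each partner borrows the other's basis functions once the two are close, which lowers the complex and the transition state by a few kcal/mol against the separated molecules (basis-set superposition).

What do other levels make of the same geometries? Set side by side, with the saddle point and the minima on both sides kept as optimised at B3LYP-D3(BJ)/def2-SVP, the barrier in electronic energy above the separated molecules in the gas phase comes to 13.5 kcal/mol at B3LYP-D3(BJ)/def2-SVP, 15.4 kcal/mol at B3LYP-D3(BJ)/def2-TZVP, 18.7 kcal/mol at M06-2X/def2-TZVP, 15.0 kcal/mol at PBE0-D3(BJ)/def2-TZVP and 16.7 kcal/mol at ωB97M-V/def2-TZVP. Against the geometry's own level, going from B3LYP-D3(BJ)/def2-SVP to M06-2X/def2-TZVP//B3LYP-D3(BJ)/def2-SVP, in electronic energy in the gas phase, raises the barrier, counted from the separated molecules, by 5.2 kcal/mol. Likewise, going from B3LYP-D3(BJ)/def2-SVP to PBE0-D3(BJ)/def2-TZVP//B3LYP-D3(BJ)/def2-SVP, in electronic energy in the gas phase, raises the barrier, counted from the separated molecules, by 1.5 kcal/mol.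

And a surrounding medium? For the polar case, going from the gas phase to the SMD (solvation model based on density) continuum model of acetonitrile at B3LYP-D3(BJ)/def2-SVP, in electronic energy, moves the barrier, counted from the separated molecules, by 0.3 kcal/mol, which counts as about the same. For the other, going from the gas phase to the SMD (solvation model based on density) continuum model of toluene at B3LYP-D3(BJ)/def2-SVP, in electronic energy, moves the barrier, counted from the separated molecules, by 0.3 kcal/mol, which counts as about the same.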